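I start with what the forecaster could see: the structures, the bonds that change, the level and the medium. It could see no number of the calculation. I lay out the same drawing: `C[C:5](=[CH2:7])[C:9](F)=[CH2:4].Clc1ccccc1[CH:8]=[O:6]>>C[C:5]1=[C:9](F)[CH2:4][O:6][C@@H:8](c2ccccc2Cl)[CH2:7]1`. As drawn, from left to right, this step is a hetero-Diels-Alder reaction of a diene with a heterodienophile. Partner A is `[CH2:7]=[C:5](C)[C:9](=[CH2:4])F`, which bears C4, C5, C7 and C9, and partner B is `[O:6]=[CH:8]c1ccccc1Cl`, which bears O6 and C8.

Now I read the atoms. C4 and C7 are the two methylene ends of partner A. C5 carries the methyl group and C9 carries the fluorine. C8 is the aldehyde carbon and carries the chlorinated aryl ring. O6 is its oxygen. Two bonds form: C7-C8 and C4-O6. The product ring has six atoms: C4, C9, C5, C7, C8 and O6. In that ring C5-C9 rises to a double bond. C7-C5 drops to a single bond. C9-C4 drops to a single bond. C8-O6 drops to a single bond.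

Now the forecaster's reasoning, before any number. The forecaster judged an uncatalysed aldehyde a poor two-atom partner. It expected a barrier above that of an all-carbon case with an activated alkene. The forecaster reasoned that the methyl group on C5 would raise the density at C7. It reasoned that the fluorine on C9 would draw density from C4, but this is probably mistaken, since a vinylic fluorine withdraws from its own carbon and donates π density to the far one. The forecaster concluded that C7 would be the more nucleophilic end and that C8 would be the electrophilic site. It expected the carbon-carbon bond to run much further along than the carbon-oxygen bond. The forecaster argued that the oxygen end would lag, since C4, on that probably mistaken view of the fluorine, would be poor in electrons and a carbonyl oxygen would be a weak nucleophile. It judged the geometry to be neither reactant-like nor product-like overall, so it expected a central transition state.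

I turn to the calculation. The new carbon-carbon bond comes up now. I anchor it on the product, with C7-C8 measuring 1.54 Å at the product end of the path. The optimised structure has C7-C8 measuring 2.03 Å at the transition state. The forecast of 2.05 Å for C7-C8 was 0.02 Å too long, which counts as a hit.

The carbon-oxygen bond gets the same treatment. Its anchor is C4-O6 measuring 1.41 Å at the product end of the path. In the calculation I find C4-O6 measuring 1.98 Å at the transition state. The forecast of 2.35 Å for C4-O6 was 0.37 Å too long.

Next question: how far has each bond travelled? By bond order is meant the Wiberg bond order in the IAO basis, by charge the IAO charge, at B3LYP-D3(BJ)/def2-SVP. The two new bonds show C7-C8 with a bond order of 0.49 at the transition state and C4-O6 with a bond order of 0.40. The backbone of partner A carries C5-C9 with a bond order of 1.37, C7-C5 with a bond order of 1.35 and C9-C4 with a bond order of 1.42. The carbonyl of partner B has C8-O6 with a bond order of 1.38. C7-C8 has made 49% of its change in bond order, and C4-O6 has made 41% of its change in bond order. On average the two forming bonds stand at 45% of their change in bond order. The blind forecast that the transition state would be central holds: this is a central transition state.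

I look across the pair now. Between the two, partner A has given up 0.23 e of charge at the transition state, and partner B has taken up 0.23 e of charge at the transition state. On the orbital side I place the HOMO of partner A at -6.6 eV at B3LYP-D3(BJ)/def2-SVP next to the LUMO of partner B at -2.2 eV at B3LYP-D3(BJ)/def2-SVP. The gap from the HOMO of partner B to the LUMO of partner A at B3LYP-D3(BJ)/def2-SVP, 6.2 eV, is larger than the gap from the HOMO of partner A to the LUMO of partner B at B3LYP-D3(BJ)/def2-SVP, 4.4 eV.

I commit to energies now. Unless something else is named, an energy here is an electronic energy at ωB97X-D/def2-SVP on geometries from B3LYP-D3(BJ)/def2-SVP in the gas phase and a barrier is counted from the separated molecules. The whole step comes out with a -30.6 kcal/mol reaction energy in electronic energy between the separate, relaxed molecules of the two sides at ωB97X-D/def2-SVP//B3LYP-D3(BJ)/def2-SVP in the gas phase. The path has a single stage. Then the cost of the distortion. The 28.4 kcal/mol of electronic energy to distort partner A, the 14.0 kcal/mol of electronic energy to distort partner B and the electronic interaction energy of -24.3 kcal/mol between them add up to the barrier of 18.1 kcal/mol in electronic energy above the separated molecules at B3LYP-D3(BJ)/def2-SVP in the gas phase.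

One height remains. For the climb the calculation gives a 21.3 kcal/mol barrier in electronic energy above the separated molecules at ωB97X-D/def2-SVP//B3LYP-D3(BJ)/def2-SVP in the gas phase. The blind forecast of 29.0 kcal/mol for the barrier in electronic energy above the separated molecules at ωB97X-D/def2-SVP//B3LYP-D3(BJ)/def2-SVP in the gas phase was 7.7 kcal/mol too high.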